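Two bonds have to be made in `C[C:5]1=[N+:7]([O-:4])CCC1.FC(F)(F)[N:8]=[CH2:2]>>C[C@@:5]12CCC[N:7]1[O:4][N:8](C(F)(F)F)[CH2:2]2`: C5-C2 and O4-N8, while C5-N7 and C2-N8 each drops to a single bond. The step drawn here, read from left to right, is a 1,3-dipolar cycloaddition of a nitrone to an imine. This way round is one of two ways in which these two partners could add; calculation alone does not settle which way such partners take in an experiment. The nitrone `C[C:5]1=[N+:7]([O-:4])CCC1` is a five-membered ring built from N7, C5 and three methylene carbons. N7 carries the formal positive charge and also the exocyclic oxygen O4, on which the formal negative charge stands. C5, joined to N7 by the ring double bond, bears a methyl group. In the imine `[CH2:2]=[N:8]C(F)(F)F`, C2 is a methylene end and N8 bears the trifluoromethyl group. The product `C[C@@:5]12CCC[N:7]1[O:4][N:8](C(F)(F)F)[CH2:2]2` holds a new five-membered ring of C5, N7, O4, N8 and C2, fused to the original ring along C5-N7, and it carries no formal charges. C5 is now a quaternary carbon, drawn with a defined configuration and bearing the methyl group, N7, C2 and a ring methylene. O4 links the two nitrogens N7 and N8, and N8 bears O4, C2 and the trifluoromethyl group. On geometries from B3LYP-D3(BJ)/def2-SVP throughout: electronic energies in the gas phase, with barriers from the separated molecules. This step's barrier reads 19.5 kcal/mol at M06-2X/def2-TZVP and 17.1 kcal/mol at ωB97M-V/def2-TZVP, a move by -2.4 kcal/mol. In its class the 65 steps computed alike have a median move of -0.7 kcal/mol; eight of ten are found in the span from -1.1 kcal/mol to -0.3 kcal/mol: this step lies under the lower end of that span. For a next step of this class computed alike, add the class's median to its barrier at M06-2X/def2-TZVP and allow 0.4 kcal/mol either way for the barrier at ωB97M-V/def2-TZVP: no fewer than eight of ten counted steps lay within the allowance. With no median added, this step's two barriers, 19.5 kcal/mol and 17.1 kcal/mol, are 2.4 kcal/mol apart; adding the median gives 18.8 kcal/mol and leaves 1.7 kcal/mol: outside the allowance. The 65 steps counted do not include this step.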